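The structures as drawn are these: `c12c(C)cccc2[C@H](CC(=O)OCCCC)N(S1(=O)=O)[C:5](/[CH:4]=[CH:2]/c1cc(F)cc(c1)Cl)=O.[S-:7]CC(OC)=O>>Cc1cccc2c1S(=O)(=O)N([C@H]2CC(=O)OCCCC)/[C:5](=[CH:4]/[C@@H:2](c1cc(cc(c1)F)Cl)[S:7]CC(OC)=O)[O-]`. In the substrate, C5 is a carbonyl carbon bonded to C4 and to a ring nitrogen, and a double bond joins C4 to C2. C2 carries an aryl ring with a fluoro and a chloro substituent. The nitrogen belongs to a five-membered ring that also holds the sulfonyl group. In the thioglycolate thiolate, the formal negative charge stands on S7, which is bonded to a methylene group next to a methyl ester group. In the product, C2-S7 is a new bond, C4-C2 and the bond from C5 to its oxygen have dropped to single bonds, and C5-C4 has risen to a double bond. The formal negative charge now stands on the oxygen on C5. This is a conjugate addition of a thiolate to an unsaturated carbonyl compound.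

The forecaster had the structures, the bonds that change, the method and what was asked, but no number. The forecaster reasoned that the sulfonyl group would hold back the nitrogen lone pair from the carbonyl group and that the developing enolate would be well stabilized. The forecaster expected the fluoro and chloro substituents to lower the acceptor orbital further. Attack at C2 should cost the conjugation of the aryl ring. The forecaster judged that the neighbouring ester group would temper the thiolate. The forecaster pictured the anion bound in an ion-dipole cluster, and it reasoned that this binding would be partly given up as the sulfur moved to C2. In the gas phase, charge delocalization at the saddle point should offset only part of that cost. The forecaster concluded that this cost would set the barrier. The forecaster argued that the large radius of sulfur and the soft, long-range attack would keep the forming bond well beyond a normal carbon-sulfur single bond.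

OrbMol v2 (a neural network potential) supplied both geometries and energies. The potential imitates ωB97M-V with def2-TZVPD. Geometries and energies both include a correction from a small network taught on related steps at the potential's target DFT level. Gas-phase electronic energy is meant, measured from the two partners' complex.

How high is the step? The computation gives an activation barrier of 1.4 kcal/mol. The blind guess of 8.0 kcal/mol for the barrier lies 6.6 kcal/mol over the calculated value. The overall energetics come out as a -8.3 kcal/mol reaction energy, between the minima at either end. The barrier is counted from a single conformer and arrangement of the partners, and a lower one may exist.

GFN2-xTB provided both the charges and the Wiberg bond orders. The forming bond appears as C2-S7 with a bond order of 0.32 in the transition state, next to C4-C2 with a bond order of 1.50 and C5-C4 with a bond order of 1.20. As for the two molecules, the thioglycolate thiolate has given up electron density at the transition state, and the substrate has taken up electron density at the transition state.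

For the forming bond itself, the optimised structures have C2-S7 at 1.86 Å at the product end and C2-S7 at 2.48 Å at the saddle point. The guess of 2.40 Å for C2-S7 is 0.08 Å shorter than the calculated value. One barrier of the step, forward or back, is near the method's error. The saddle point lies below the separated partners.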